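`C/[N:2]=[C:5](\c1cccnc1)[N-:3][N+:1]#[C:7]c1ccccc1`

The open chain carries one substituent at each end and one in its middle. N2 bears a methyl group and is joined by a double bond to C5. C5 bears a pyridine ring and is joined by a single bond to N3, which carries a formal negative charge. N3 is bonded to N1, which carries a formal positive charge, and N1 is joined by a triple bond to C7, the carbon that bears a phenyl ring.

The reaction as drawn is `C/[N:2]=[C:5](\c1cccnc1)[N-:3][N+:1]#[C:7]c1ccccc1>>C[n:2]1[c:5](-c2cccnc2)[n:3][n:1][c:7]1-c1ccccc1`.

The step drawn here, read from left to right, is a ring closure of an N-imidoyl nitrile imine to a 4H-1,2,4-triazole.

C7 and N2 stand at the two ends of the chain, so the new bond C7-N2 closes the ring. The product has a five-membered ring, with the methyl group on a ring nitrogen and the pyridine and phenyl rings on the two ring carbons. N3-C5, drawn single in the reactant, and C5-N2 and C7-N1, drawn double and triple there, all belong to that ring, and the formal charges on N1 and N3 are gone in the product.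

How high is the saddle point on the way to that ring? What number does the same saddle point carry when the bare electronic energy gives way to the other kinds of energy? And where does the step end, relative to the reactant?

One saddle point can carry several numbers, each correct for its own kind of energy. Unless the sentence names something else, read every energy as electronic energy at ωB97M-V/def2-TZVP on geometries from B3LYP-D3(BJ)/def2-SVP in the gas phase and every barrier as measured from the reactant at its lowest located minimum.

For the closure of C7-N2, the calculation finds a barrier that comes to 3.8 kcal/mol above the reactant at its lowest located minimum, in electronic energy at ωB97M-V/def2-TZVP//B3LYP-D3(BJ)/def2-SVP in the gas phase. Zero-point energy is the first term to enter, and the step then stands at a barrier that comes to 3.4 kcal/mol above the reactant at its lowest located minimum, in electronic energy with zero-point energy at ωB97M-V/def2-TZVP//B3LYP-D3(BJ)/def2-SVP in the gas phase.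

The enthalpy of activation is the enthalpy of the saddle point minus that of the reactant: the electronic difference plus the zero-point and thermal corrections. This saddle point carries a barrier that comes to 2.9 kcal/mol above the reactant at its lowest located minimum, in enthalpy at ωB97M-V/def2-TZVP//B3LYP-D3(BJ)/def2-SVP in the gas phase.

Free energy comes next, and the purely harmonic treatment yields a barrier that comes to 4.5 kcal/mol above the reactant at its lowest located minimum, in free energy (harmonic, 1 atm) at ωB97M-V/def2-TZVP//B3LYP-D3(BJ)/def2-SVP in the gas phase. What does the treatment of the low modes do? With it, the step stands at a barrier that comes to 4.1 kcal/mol above the reactant at its lowest located minimum, in free energy (low modes after Grimme, 1 atm) at ωB97M-V/def2-TZVP//B3LYP-D3(BJ)/def2-SVP in the gas phase.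

The remaining choice is the standard state. On the harmonic route, the other standard state gives a barrier that comes to 4.5 kcal/mol above the reactant at its lowest located minimum, in free energy (harmonic, 1 M) at ωB97M-V/def2-TZVP//B3LYP-D3(BJ)/def2-SVP in the gas phase. With the low modes after Grimme, that standard state gives a barrier that comes to 4.1 kcal/mol above the reactant at its lowest located minimum, in free energy (low modes after Grimme, 1 M) at ωB97M-V/def2-TZVP//B3LYP-D3(BJ)/def2-SVP in the gas phase.

The last question concerns the end of the path, a separate quantity from the barrier.

The closure shows a reaction energy that comes to -63.8 kcal/mol between the minima at the two ends of the path, in electronic energy at ωB97M-V/def2-TZVP//B3LYP-D3(BJ)/def2-SVP in the gas phase.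

The step has a reaction energy that comes to -56.3 kcal/mol between the minima at the two ends of the path, in electronic energy at B3LYP-D3(BJ)/def2-SVP in the gas phase.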